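`Fc1cc(F)cc([C:4]#[N+:8][S-:5])c1.CS[CH:9]=[CH2:7]>>CS[C@@H:9]1[C:4](c2cc(F)cc(F)c2)=[N:8][S:5][CH2:7]1`

`Fc1ccccc1[C:4]#[N+:8][S-:5].CS[CH:9]=[CH2:7]>>CS[C@@H:9]1[C:4](c2ccccc2F)=[N:8][S:5][CH2:7]1`

The pair shown is made of two reactions of a single class: from left to right as drawn, a 1,3-dipolar cycloaddition of a nitrile sulfide to an alkene each time.

The 3,5-difluorophenyl member and the 2-fluorophenyl member share their alkene, which carries a methylthio group on C9 and ends in the methylene carbon C7. They also share the reacting unit of the left-hand partner: C4 triply bonded to N8, and N8 bonded to S5, with a formal positive charge on N8 and a formal negative charge on S5. The right-hand side of each reaction is one molecule with a five-membered ring, which holds three carbons, one nitrogen and one sulfur. For both members, the drawing has two new bonds on that side, C4-C9 and S5-C7, and the ring runs C4, N8, S5, C7, C9. C4-N8 drops to a double bond, C9-C7 drops to a single bond, and the formal charges on N8 and S5 are gone; no bond between two atoms is lost. The one group that is changed is the aryl group on C4, and it stands on C4 on both sides of each reaction, directly on an atom whose bonds change. In the 3,5-difluorophenyl member, two fluorines stand on the benzene ring, each two ring bonds away from the carbon bound to C4. In the 2-fluorophenyl member, one fluorine stands on the ring carbon next to the carbon bound to C4.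

Neither the kind of energy nor the medium changes: each number is an electronic reaction energy in the gas phase; a reaction energy is, for both members, the difference between the separate, relaxed molecules of the two sides, left-hand side subtracted from right-hand side; reactants and products keep the structures optimised at B3LYP-D3(BJ)/def2-SVP, at whichever level their energy is computed; lower means more negative or less positive, and a lower member is named only where the two differ by more than 1.0 kcal/mol.

For the reaction energy at B3LYP-D3(BJ)/def2-SVP the calculation returns -45.7 kcal/mol for the 3,5-difluorophenyl member and -44.6 kcal/mol for the 2-fluorophenyl member, so that the 3,5-difluorophenyl member lies 1.1 kcal/mol lower.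

The reaction energies at ωB97M-V/def2-TZVP are -52.7 kcal/mol (the 3,5-difluorophenyl member) and -51.3 kcal/mol (the 2-fluorophenyl member): a difference of 1.4 kcal/mol, and the 3,5-difluorophenyl member lies lower.

The difference, the 2-fluorophenyl member's reaction energy less the 3,5-difluorophenyl member's, is itself a reaction energy: that of a formal exchange, the 2-fluorophenyl member's reaction run forwards and the 3,5-difluorophenyl member's run backwards.

Between B3LYP-D3(BJ)/def2-SVP and ωB97M-V/def2-TZVP the shifts in reaction energy are -7.0 kcal/mol for the 3,5-difluorophenyl member, -6.7 kcal/mol for the 2-fluorophenyl member: the difference goes from +1.1 kcal/mol to +1.4 kcal/mol, a change of 0.3 kcal/mol.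

The count for this class covers 1,131 pairs built from 621 reactions: a pair's difference changes by a median of 0.5 kcal/mol, against 7.4 kcal/mol for a reaction energy alone, both as sizes; in eight pairs out of ten the change is 1.1 kcal/mol or less; ranking is possible at B3LYP-D3(BJ)/def2-SVP for 879 pairs: at ωB97M-V/def2-TZVP the ranking comes out the same in 798, opposite in none, too close to call in 81; that count includes this pair.

For a pair of the class that was not counted, the difference at B3LYP-D3(BJ)/def2-SVP is kept as the estimate at ωB97M-V/def2-TZVP, with 1.1 kcal/mol either way covering eight cases out of ten; of the 879 ranked pairs the ranking survives in 798; the 0.5 kcal/mol of a difference compares with 7.4 kcal/mol for a reaction energy on its own: at least double; what is measured is the change of level, not the error of either level.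

This pair's own difference changes by 0.3 kcal/mol between the two settings, within the rule's 1.1 kcal/mol; the ranking is the same both times: the 3,5-difluorophenyl member lies lower at B3LYP-D3(BJ)/def2-SVP and at ωB97M-V/def2-TZVP.

How often such an estimate holds was counted on some computed cases of the class; for further cases it may hold less often.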